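Note to self: read the drawing before touching any number. As drawn: `[N:6]1(C[C@H]2[C@H](O)/C(CC2)=C/c2ccc(cc2)OC)CCCCC1.[CH3:5][Br:9]>>C1CCCC[N+:6]1(C[C@@H]1CC/C(=C\c2ccc(cc2)OC)[C@H]1O)[CH3:5].[Br-:9]`. N6 is bonded to three carbons, two of them in its own ring and the third a methylene linking it to the carbocycle. That carbocycle has five members and bears a hydroxyl group on the ring neighbour of the carbon holding the methylene. C5 is a methyl carbon carrying three hydrogens and Br9. N6-C5 forms and C5-Br9 breaks. In the product N6 carries a formal plus charge and Br9 is a bromide anion.

What happens here is a substitution of halide by a tertiary amine.

How high is this step? And which number deserves the name "the barrier", given two kinds of energy and two zeros for one saddle point?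

Convention for these notes: barriers start from the separate molecules, as gas-phase electronic energy, except where stated. Energies and structures rest on a neural network potential named OrbMol v2. For this saddle point the calculation yields a barrier of 22.4 kcal/mol, in electronic energy, above the separated molecules. The path started from one starting conformer.

Now the kind of energy. In free energy (low modes after Grimme, 298 K, 1 atm), the barrier counted from the isolated molecules is 13.6 kcal/mol higher than in electronic energy. Reminder on the low modes: each vibration's entropy is placed between that of a harmonic oscillator and that of a free rotor, nearer the rotor the softer the vibration, while zero-point energy and enthalpy stay harmonic. The same saddle point then carries a barrier of 36.0 kcal/mol, in free energy, above the separated molecules.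

Next, the zero. Where does the count begin if the two partners are taken as one bound unit? In electronic energy that count comes out as a barrier of 28.3 kcal/mol, in electronic energy, above the partners' complex. The electronic barrier is 5.9 kcal/mol higher from the partners' complex than from the separated molecules. In free energy the same saddle point has a barrier of 31.0 kcal/mol, in free energy, above the complex of the two partners. The potential aims to copy ωB97M-V with def2-TZVPD.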